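Which bonds change, how far have they come at the transition state, and how high is the barrier in the step `CC(C)O[C:7]1=[C:9](C)[CH2:8][S@:6](=O)[O:2][CH2:1]1>>CC(C)O[C:7]([C:9](C)=[CH2:8])=[CH2:1].O=[S:6]=[O:2]`?

An isopropoxy group sits on C7 and a methyl group on C9, the two carbons joined by the ring double bond. C8 and C1 are methylene carbons: C8 is bonded to S6, and C1 is bonded to O2. S6 carries a second oxygen besides O2. The ring as drawn has six atoms.

As drawn, from left to right, this step is a retro-hetero-Diels-Alder loss of sulfur dioxide from a sultine to a diene.

Comparing the two sides, C8-S6 and C1-O2 break. C8-C9 and C7-C1 each rise to a double bond, C9-C7 drops to a single bond, and O2-S6 gains double-bond character.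

The forecaster reasoned that the ring was weakly held together. It argued that sulfur dioxide was a stable small molecule. The forecaster thought that the alkoxy group on C7 and the methyl group on C9 would stabilise the growing conjugated diene. From this reasoning it guessed a figure for the barrier. The forecaster judged the carbon-sulfur bond to be longer and weaker than the carbon-oxygen bond. It reasoned that C8 carried no donor group. The forecaster assumed that the alkoxy group could stabilise positive character at C1 only late in the motion. It guessed a stretched length for each breaking bond. The forecaster concluded that C8-S6 would be further along than C1-O2 at the transition state.

Now the saddle point, which has a single imaginary frequency of 385i cm-1. The two breaking bonds start from C8-S6 at 1.88 Å at the reactant end of the path and C1-O2 at 1.45 Å, and the optimised saddle point shows C8-S6 at 2.18 Å and C1-O2 at 1.94 Å at the transition state. For the carbon-sulfur distance, the forecast of 2.45 Å for C8-S6 came out 0.27 Å too long. The forecast of 2.05 Å for C1-O2 came out 0.11 Å too long, which counts as a hit.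

How far has each bond changed? Charges are IAO charges and bond orders are Wiberg bond orders in the IAO basis, at B3LYP-D3(BJ)/def2-SVP. The calculation has C8-S6 with a bond order of 0.48 at the transition state and C1-O2 with a bond order of 0.43. Within the carbon chain it shows C8-C9 with a bond order of 1.30, C7-C1 with a bond order of 1.34 and C9-C7 with a bond order of 1.37. C8-S6 has covered 43% of the way to its product bond order, and C1-O2 has covered 54% of the way to its product bond order. On average the two breaking bonds stand at 49% of their change in bond order. The saddle point is central, and the path runs in one stage. On the relative progress of the two breaking bonds, the blind forecast that C8-S6 would be further along than C1-O2 at the transition state has the numbers leaning against it: they put C1-O2 ahead, though not by enough on every measure for a firm call.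

How high is the barrier, and where does the step end? Here the level is ωB97M-V/def2-TZVP//B3LYP-D3(BJ)/def2-SVP in the gas phase, energies are told in enthalpy and a barrier is measured from the reactant at its lowest located minimum, save where something else is named. The climb comes to a barrier of 20.9 kcal/mol at ωB97M-V/def2-TZVP//B3LYP-D3(BJ)/def2-SVP in the gas phase, in enthalpy, above the reactant at its lowest located minimum. The blind forecast of 19.0 kcal/mol for the barrier in enthalpy above the reactant at its lowest located minimum at ωB97M-V/def2-TZVP//B3LYP-D3(BJ)/def2-SVP in the gas phase came out 1.9 kcal/mol too low, which counts as a hit. The step ends with a reaction energy of 3.3 kcal/mol at ωB97M-V/def2-TZVP//B3LYP-D3(BJ)/def2-SVP in the gas phase, in enthalpy, between the separate, relaxed molecules of the two sides.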